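Let us begin with the molecule that both paths leave from, `C[CH2:4][C:10]1([Se@:1](C)=[O:3])CCCC[CH2:9]1`. Its ring has six carbons. One ring carbon, C10, carries an ethyl group and also the selenium atom Se1, and Se1 bears a methyl group and the oxygen O3. Now, what do the two paths share? In each of them, C10-Se1 breaks, O3 takes up a hydrogen from a carbon beside C10, Se1-O3 drops from a double to a single bond, and selenium leaves with its methyl group and its oxygen as `C[Se]O`. On the board that comes to one bond forming and two breaking in each path, all in the same step.

The fork lies in which carbon gives up its hydrogen. We draw path 1 as `C[CH2:4][C:10]1([Se@:1](C)=[O:3])CCCCC1>>C[CH:4]=[C:10]1CCCCC1.C[Se:1][OH:3]`. Here C4, the methylene carbon of the ethyl group, is the donor of the hydrogen: H4-C4 breaks, H4-O3 forms, and C4-C10 rises to a double bond outside the ring, in `CC=C1CCCCC1`. We draw path 2 as `CC[C:10]1([Se@:1](C)=[O:3])CCCC[CH2:9]1>>CC[C:10]1=[CH:9]CCCC1.C[Se:1][OH:3]`. Now the hydrogen comes from C9, a ring carbon: H9-C9 breaks, H9-O3 forms, and C9-C10 rises to a double bond inside the ring, in `CCC1=CCCCC1`. The two hydrocarbons differ only in where that double bond stands.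

So three questions go on the board. How far has each changing bond come at the two transition states? How high is each barrier? And where do the two saddle points differ?

A note on our terms before we follow them: by bond order is meant the Wiberg bond order in the IAO basis, at B3LYP-D3(BJ)/def2-SVP. Take path 1 to its saddle point, where the optimised structure has lengths of 1.33 Å for H4-O3 and 1.29 Å for H4-C4 and 2.56 Å for C10-Se1 at the transition state of path 1. What of the hydrogen in flight, and of the bond to selenium? At the transition state of path 1, H4-C4 and H4-O3 are about equally far along, and at the transition state of path 1, C10-Se1 and H4-C4 are about equally far along.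

Turning to path 2, its saddle point has lengths of 1.35 Å for H9-O3 and 1.28 Å for H9-C9 and 2.61 Å for C10-Se1 at the transition state of path 2. Again we ask about the hydrogen in flight: at the transition state of path 2, H9-C9 and H9-O3 are about equally far along. And where along the reaction path do these structures lie? The transition state is central in both paths.

Now for the heights, with our convention on the board: the setting, unless another is named: electronic energy, ωB97M-V/def2-TZVP//B3LYP-D3(BJ)/def2-SVP, the gas phase, with a barrier measured from the reactant at its lowest located minimum. From path 1 to path 2 the barrier in electronic energy above the reactant at its lowest located minimum at ωB97M-V/def2-TZVP//B3LYP-D3(BJ)/def2-SVP in the gas phase goes up by 2.5 kcal/mol, from 25.0 kcal/mol to 27.5 kcal/mol. Setting the two paths side by side, path 1 is favoured over path 2, of the paths computed.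

What sets the two saddle points apart? We look at the bond that both paths break, and C10-Se1 at the transition state of path 1, 2.56 Å, is shorter than that bond at the transition state of path 2, 2.61 Å. And the overall progress of the bonds? The two paths are about the same in the mean share of their change in bond order that the three forming and breaking bonds have made and the synchronicity, all at the transition state. What about the two product sides? The reaction energy in electronic energy between the separate, relaxed molecules of the two sides at ωB97M-V/def2-TZVP//B3LYP-D3(BJ)/def2-SVP in the gas phase on path 1, 0.7 kcal/mol, and that on path 2, 0.0 kcal/mol, are about the same. We end with a look at the two heights from the geometry calculations themselves: the barrier in electronic energy above the reactant at its lowest located minimum at B3LYP-D3(BJ)/def2-SVP in the gas phase on path 2, 18.3 kcal/mol, is higher than that on path 1, 17.1 kcal/mol.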